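`O=[C:3]=[CH:2]Cl.O=[N+]([O-])c1cccc([CH:8]=[O:5])c1`

Look first at what sits on the reacting atoms. C2 carries a chlorine and a hydrogen and is doubly bonded to C3, and C3 is doubly bonded to its own oxygen. C8 is an aldehyde carbon, doubly bonded to O5 and attached to a benzene ring, and that ring has a nitro group in the meta position. Here is the step as drawn: `O=[C:3]=[CH:2]Cl.O=[N+]([O-])c1cccc([CH:8]=[O:5])c1>>O=[N+]([O-])c1cccc([C@@H:8]2[C@H:2](Cl)[C:3](=O)[O:5]2)c1`. What has to change? C2-C8 forms and C3-O5 forms, while C2-C3 drops to a single bond and C8-O5 drops to a single bond. The product carries a four-membered ring.

The step drawn here, read from left to right, is a [2+2] cycloaddition of a ketene with a carbonyl compound to a beta-lactone.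

What would you expect from these structures alone? The forecaster reasoned that O5 would attack C3 and that the carbon-carbon bond would close afterwards. It reasoned that the chlorine should make C3 a keener electrophile and lower the barrier. The forecaster argued that the nitro group would make O5 a reluctant nucleophile, so the barrier should sit a bit higher. It reasoned that trading two pi bonds for two sigma bonds should release energy, and that the four-membered ring should take part of it back.

So how high is the barrier? One convention comes first: the level is ωB97M-V/def2-TZVP//B3LYP-D3(BJ)/def2-SVP in the gas phase and the energies are given in electronic energy, unless something else is named; a barrier is counted from the separated molecules. The calculation arrives at a barrier in electronic energy above the separated molecules at ωB97M-V/def2-TZVP//B3LYP-D3(BJ)/def2-SVP in the gas phase that comes to 18.8 kcal/mol. The blind forecast of 25.0 kcal/mol for the barrier in electronic energy above the separated molecules at ωB97M-V/def2-TZVP//B3LYP-D3(BJ)/def2-SVP in the gas phase lies 6.2 kcal/mol over the calculated value.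

Is that the only number you can quote for this saddle point? Start from the bare electronic energy and go through the other kinds in turn. Zero-point energy is the vibrational energy that a molecule keeps even at absolute zero. Including it, you get a barrier in electronic energy with zero-point energy above the separated molecules at ωB97M-V/def2-TZVP//B3LYP-D3(BJ)/def2-SVP in the gas phase that comes to 20.1 kcal/mol. Going from electronic energy to electronic energy with zero-point energy at B3LYP-D3(BJ)/def2-SVP in the gas phase raises the barrier, counted from the separated molecules, by 1.2 kcal/mol. Next in line comes a barrier in enthalpy above the separated molecules at ωB97M-V/def2-TZVP//B3LYP-D3(BJ)/def2-SVP in the gas phase that comes to 19.5 kcal/mol. The step to free energy brings a barrier in free energy (harmonic, 1 atm) above the separated molecules at ωB97M-V/def2-TZVP//B3LYP-D3(BJ)/def2-SVP in the gas phase that comes to 32.7 kcal/mol. Going from electronic energy to free energy (harmonic, 1 atm) at B3LYP-D3(BJ)/def2-SVP in the gas phase raises the barrier, counted from the separated molecules, by 13.9 kcal/mol. What do the low modes do? With their treatment you reach a barrier in free energy (low modes after Grimme, 1 atm) above the separated molecules at ωB97M-V/def2-TZVP//B3LYP-D3(BJ)/def2-SVP in the gas phase that comes to 33.7 kcal/mol. And the standard state? There you find a barrier in free energy (harmonic, 1 M) above the separated molecules at ωB97M-V/def2-TZVP//B3LYP-D3(BJ)/def2-SVP in the gas phase that comes to 30.8 kcal/mol, and beside it stands a barrier in free energy (low modes after Grimme, 1 M) above the separated molecules at ωB97M-V/def2-TZVP//B3LYP-D3(BJ)/def2-SVP in the gas phase that comes to 31.8 kcal/mol.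

Now keep the geometries and change the method. The barrier in electronic energy above the separated molecules in the gas phase, always with the saddle point and the minima on both sides as optimised at B3LYP-D3(BJ)/def2-SVP, comes to 12.8 kcal/mol at B3LYP-D3(BJ)/def2-SVP, 15.5 kcal/mol at B3LYP-D3(BJ)/def2-TZVP, 11.3 kcal/mol at PBE0-D3(BJ)/def2-SVP, 12.7 kcal/mol at PBE0-D3(BJ)/def2-TZVP and 18.8 kcal/mol at ωB97M-V/def2-TZVP. Take each against the level of the geometries. In electronic energy in the gas phase, the change from B3LYP-D3(BJ)/def2-SVP to B3LYP-D3(BJ)/def2-TZVP//B3LYP-D3(BJ)/def2-SVP raises the barrier, counted from the separated molecules, by 2.6 kcal/mol. In electronic energy in the gas phase, the change from B3LYP-D3(BJ)/def2-SVP to PBE0-D3(BJ)/def2-SVP//B3LYP-D3(BJ)/def2-SVP lowers the barrier, counted from the separated molecules, by 1.6 kcal/mol. In electronic energy in the gas phase, the change from B3LYP-D3(BJ)/def2-SVP to PBE0-D3(BJ)/def2-TZVP//B3LYP-D3(BJ)/def2-SVP moves the barrier, counted from the separated molecules, by 0.1 kcal/mol, which counts as about the same.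

Where does the step lead? The path shows a -29.9 kcal/mol reaction energy in electronic energy between the minima at the two ends of the path at ωB97M-V/def2-TZVP//B3LYP-D3(BJ)/def2-SVP in the gas phase. The calculation also has a -26.6 kcal/mol reaction energy in electronic energy between the minima at the two ends of the path at B3LYP-D3(BJ)/def2-SVP in the gas phase. The two sides show a -34.7 kcal/mol reaction energy in electronic energy between the separate, relaxed molecules of the two sides at ωB97M-V/def2-TZVP//B3LYP-D3(BJ)/def2-SVP in the gas phase. The blind forecast of -20.0 kcal/mol for the reaction energy in electronic energy between the separate, relaxed molecules of the two sides at ωB97M-V/def2-TZVP//B3LYP-D3(BJ)/def2-SVP in the gas phase lies 14.7 kcal/mol over the calculated value.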